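`CCC[C:5]1=[C:4](C#N)[C:9](=[O:6])[C:10](=[O:8])[O:1]1>>CCC[C:5]([C:4](C#N)=[C:9]=[O:6])=[O:1].[C-:10]#[O+:8]`

`COC(=O)c1ccc([C:5]2=[C:4](C#N)[C:9](=[O:6])[C:10](=[O:8])[O:1]2)cc1>>COC(=O)c1ccc([C:5]([C:4](C#N)=[C:9]=[O:6])=[O:1])cc1.[C-:10]#[O+:8]`

The two reactions drawn here belong to one class: read from left to right, each is a loss of carbon monoxide from a furan-2,3-dione to an alpha-oxoketene.

A single group separates the two structures. The propyl member has a straight three-carbon chain on C5, and the 4-(methoxycarbonyl)phenyl member has a benzene ring there, joined to C5 through one ring carbon and carrying a methyl ester on the ring carbon opposite. Each starting material is a five-membered ring with one oxygen in it. Going round from that oxygen, O1 is singly bonded to C5, C5 is doubly bonded to C4, C4 is singly bonded to C9, C9 is singly bonded to C10, and C10 closes the ring back to O1. C4 carries a cyano group, C9 carries the ketone oxygen O6, and C10 carries the carbonyl oxygen O8.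

In both members two bonds break, O1-C10 and C10-C9, and no new bond forms between separate atoms. C10 leaves with O8 as carbon monoxide, and the ring is open. O1-C5 rises to a double bond, C4-C5 drops to a single bond, C9-C4 rises to a double bond, and C10-O8 rises to a triple bond. The other product is an open chain: C5 is now a ketone carbon with O1, and it is bonded to C4, which holds the cyano group and the ketene unit of C9 and O6. The changed group stays on C5. That atom is an end of neither breaking bond, and it is directly bonded to O1, which is an end of O1-C10.

A gap is called only where it is larger than 1.0 kcal/mol; no structure is optimised anew in the solvent model: the geometries are the gas-phase ones; the two barriers have one kind of zero: the reactant at its lowest located minimum; the numbers compared are electronic energies at B3LYP-D3(BJ)/def2-SVP.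

In the gas phase, the propyl member has a barrier of 28.5 kcal/mol and the 4-(methoxycarbonyl)phenyl member one of 32.3 kcal/mol; between the two lies a gap of 3.8 kcal/mol, the propyl member being the lower.

In a conductor-like polarizable continuum model of acetonitrile the barrier is 32.1 kcal/mol for the propyl member and 34.7 kcal/mol for the 4-(methoxycarbonyl)phenyl member, a gap of 2.6 kcal/mol with the propyl member as the lower.

Set against the gas phase, the conductor-like model of acetonitrile moves the propyl member's barrier by +3.6 kcal/mol and the 4-(methoxycarbonyl)phenyl member's by +2.4 kcal/mol: the gap (the 4-(methoxycarbonyl)phenyl member's barrier less the propyl member's) goes from +3.8 kcal/mol to +2.6 kcal/mol and so moves by 1.2 kcal/mol.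

Taking the counted pairs of the class together, 345 pairs of 238 reactions, barriers move by 3.0 kcal/mol in the median, gaps by 0.4 kcal/mol, each taken without its sign; in eight of ten pairs the gap moves by 0.9 kcal/mol at most; counted over the 196 pairs whose gap is called in the gas phase: the same order in the conductor-like model of acetonitrile in 183, the other order in none, too close to call in 13; the count holds this pair too.

Turning to a further pair of the class, what the gap is in the gas phase serves as the estimate in the conductor-like model of acetonitrile, and 0.9 kcal/mol is what eight of ten keep within; a single barrier is another matter: its median move, 3.0 kcal/mol, is at least twice the gap's, 0.4 kcal/mol; how true the continuum model is lies outside these numbers.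

For this pair the gap's move is 1.2 kcal/mol: beyond the 0.9 kcal/mol of eight in ten; and the order stands: the lower barrier is the propyl member's in the gas phase and in the conductor-like model of acetonitrile.

How often such an estimate holds was counted on some computed cases of the class; for further cases it may hold less often.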